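Start with the nitrogen chain in `C/[N:8]=[N+:1](\C)[N-:3]c1ccc(F)cc1`. N8 carries a methyl group and is drawn with a double bond to N1. N1 carries the second methyl group and the formal positive charge. N3 carries the formal negative charge and a phenyl ring with fluorine para to the nitrogen. So each of the three nitrogens has one carbon group on it: methyl, methyl and aryl along the chain. The partner is propyne, `C[C:6]#[CH:7]`: C6 carries a methyl group, C7 carries a hydrogen, and the two are joined by a triple bond. The reaction as drawn fixes which nitrogen meets which carbon: `C/[N:8]=[N+:1](\C)[N-:3]c1ccc(F)cc1.C[C:6]#[CH:7]>>C[N:8]1[N:1](C)[N:3](c2ccc(F)cc2)[CH:7]=[C:6]1C`. The methyl-bearing nitrogen N8 ends up on the methyl-bearing carbon C6, and the aryl-bearing nitrogen N3 ends up on C7, the carbon with the hydrogen. Two bonds form in this step, N8-C6 and N3-C7. N8-N1 drops to a single bond, and C6-C7 drops to a double bond. The formal charges on N1 and N3 are gone in the product, `C[C:6]1=[CH:7][N:3](c2ccc(F)cc2)[N:1](C)[N:8]1C`, where each nitrogen has three single bonds and a five-membered ring runs through N8, N1, N3, C7 and C6. At the saddle point the reacting atoms form a ring of five atoms.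

Energies are electronic, at B3LYP-D3(BJ)/def2-SVP; the barrier is counted from the complex of the two partners; each number in a solvent rests on single points at the gas-phase geometries and is set against the gas phase; 0.5 kcal/mol or less counts as about the same. For this addition the calculation gives a barrier of 23.0 kcal/mol in the gas phase. The conductor-like model raises the barrier by 0.1 kcal/mol in acetonitrile and raises it by 0.1 kcal/mol in toluene: both count as about the same as in the gas phase. SMD lowers the barrier by 0.4 kcal/mol in acetonitrile and lowers it by 0.4 kcal/mol in toluene: both count as about the same as in the gas phase. For each solvent the two continuum models, the conductor-like one and SMD, give barriers within 0.5 kcal/mol of each other. By charge is meant the IAO charge. The labelled atoms are the three chain nitrogens N8, N1 and N3 and the two alkyne carbons C6 and C7: N8-C6 and N3-C7 form, N8-N1 drops to a single bond, and C6-C7 drops to a double bond. The labelled atoms bear 0.26 e less charge, whatever its sign, at the transition state than at the reactant end of the path. In every 100 steps computed alike whose labelled atoms bear over 0.10 e less charge, signs aside, at the transition state, acetonitrile in the conductor-like model lowers the barrier in 31, raises it in 34 and leaves it about the same in 35: this step belongs to the 35 with about the same barrier; in SMD acetonitrile leaves this step's barrier about the same.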